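Which bonds change between which atoms in `CS[C:4](=[S:1])[O:2][c:3]1cccc(-c2ccccc2F)c1>>CS[C:4]([S:1][c:3]1cccc(-c2ccccc2F)c1)=[O:2]`, and what barrier does this step have? C3-S1 has to form and C3-O2 has to break. As drawn, from left to right, this step is a 1,3 shift of an aryl group from oxygen to sulfur in O-aryl thiono compounds. The reactant is an O-aryl S-methyl dithiocarbonate. Its thiocarbonyl carbon, C4, carries three heteroatoms: the terminal sulfur S1 by a double bond, the oxygen O2 by a single bond, and the sulfur of a methylsulfanyl group by a single bond. O2 links this unit to the aromatic ring, with one single bond to C4 and one to C3. S1 has C4 as its only bonding partner. The atoms O2, C4 and S1 make an open chain, with C3 attached at the O2 end. C3 is a benzene ring carbon that bears no hydrogen, and each of its two ring neighbours carries one. One of those neighbours is bonded to the ring carbon that holds a fluorophenyl group, which places that group meta to C3. The fluorine of this group stands ortho to the bond joining the two rings. Every atom in the reactant is drawn without a formal charge. The product is an S-aryl S-methyl dithiocarbonate: C3 now bears S1, which links the ring to C4, O2-C4 rises to a double bond, C4-S1 drops to a single bond, and O2 is a terminal carbonyl oxygen. Measured from the reactant at its lowest located minimum, the two barriers share one level, B3LYP-D3(BJ)/def2-SVP, which also gave geometries and harmonic frequencies; the gas counts as ideal, 1 atm, 298.15 K; in this class one molecule passes through the saddle point. To the electronic barrier are added the changes in zero-point energy and thermal enthalpy and the entropy term, which is minus the temperature times the change in entropy. For this step the calculation gives 40.3 kcal/mol in electronic energy and 39.6 kcal/mol in free energy: its correction is -0.7 kcal/mol. The class is counted over 253 steps: their median correction is -1.1 kcal/mol, and four in five of them fall between -1.8 kcal/mol and -0.4 kcal/mol; the step told here lies inside that range. Once 1.1 kcal/mol was taken off, the electronic barrier came within the margin, 0.7 kcal/mol, of the barrier in free energy in at least four of five counted steps; estimate a further step likewise. 40.3 kcal/mol less 1.1 kcal/mol leaves 39.2 kcal/mol; computed: 39.6 kcal/mol; the gap, 0.4 kcal/mol, lies inside the margin.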